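Which bonds have to be made and broken between the labelled atoms in `O=[C:8]=[CH:4]Cl.CC(C)(C)OC[CH:3]=[O:2]>>CC(C)(C)OC[C@H:3]1[C@@H:4](Cl)[C:8](=O)[O:2]1`?

As drawn, from left to right, this step is a [2+2] cycloaddition of a ketene with a carbonyl compound to a beta-lactone.

Two bonds form: C4-C3 and C8-O2. C4-C8 drops to a single bond, and C3-O2 drops to a single bond.

The ketene `O=[C:8]=[CH:4]Cl` brings C8 and C4. C8 is the central carbon of two adjacent double bonds: one joins it to C4, and the other joins it to an oxygen that carries no label. That oxygen is absent from the list of bonds that change, and its double bond to C8 is drawn on both sides of the reaction. C4 is the end carbon and bears one hydrogen and one chlorine.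

The aldehyde `CC(C)(C)OC[CH:3]=[O:2]` brings C3 and O2. C3 is the carbonyl carbon and O2 its carbonyl oxygen. Besides O2, C3 bears one hydrogen and a methylene group. That methylene group is joined through an ether oxygen to a tert-butyl group, and this whole chain stands outside the bonds that change.

Each molecule offers two neighbouring atoms to the new bonds: C4 pairs with C3, and C8 pairs with O2.

The product `CC(C)(C)OC[C@H:3]1[C@@H:4](Cl)[C:8](=O)[O:2]1` has a new four-membered ring of C3, C4, C8 and O2. C8 now bears O2 and keeps its outer oxygen as a carbonyl group, C4 bears the chlorine and C3 the ether chain, and both C3 and C4 are drawn as stereocentres.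

Geometries from B3LYP-D3(BJ)/def2-SVP; on them electronic energies in the gas phase, barriers from the separated molecules.

Between B3LYP/def2-SVP and B3LYP-D3(BJ)/def2-SVP this step's barrier moves by -5.9 kcal/mol: from 18.8 kcal/mol to 12.9 kcal/mol.

Its class, 357 steps computed alike, has a median of -5.8 kcal/mol for that change, with eight of ten from -7.6 kcal/mol to -4.4 kcal/mol: this step lies inside that span.

A next step of this class computed alike: its barrier at B3LYP/def2-SVP plus the class's median, give or take 1.8 kcal/mol, is what to expect at B3LYP-D3(BJ)/def2-SVP: it held in eight of ten or more of these steps.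

This step's own sum, 13.0 kcal/mol, misses its barrier at B3LYP-D3(BJ)/def2-SVP by 0.1 kcal/mol: within the allowance.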